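`C[C:3](=[O:7])[N:9](c1cccnc1)[SiH3:1]`

Start with the reacting atoms as drawn. N9 carries three groups: the silyl group on Si1 with its three hydrogens, the pyridine ring, and the carbonyl carbon C3. C3 bears a methyl group and a double bond to O7, so the reactant is an amide with silicon on its nitrogen. N9 has no hydrogen, and neither does C3. O7 has C3 as its one neighbour. The pyridine ring has six ring atoms, one of them nitrogen. On the short way round that ring, one carbon lies between the ring nitrogen and the ring carbon bonded to the amide nitrogen. Neither structure has a formal charge.

Here is the reaction with its labels: `C[C:3](=[O:7])[N:9](c1cccnc1)[SiH3:1]>>C/[C:3]([O:7][SiH3:1])=[N:9]\c1cccnc1`. As drawn, from left to right, this step is a 1,3-shift of a silyl group from nitrogen to oxygen.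

Four bonds change, all among Si1, N9, C3 and O7. In the reactant these atoms form a chain in that order, with Si1 and O7 at its two ends. Si1-O7 forms as a new bond. Si1-N9 breaks. N9-C3 rises to a double bond. C3-O7 drops to a single bond. The methyl group on C3 and the pyridine ring on N9 have no bond among those four, and the ring nitrogen carries no label. Silicon keeps its three hydrogens throughout. New in the product are the link from O7 to silicon and the double bond between C3 and N9: C3 now bears the methyl group, O7 and N9, and N9 now bears C3 and the pyridine ring.

Electronic energies in the gas phase, barriers from the reactant at its lowest located minimum; both levels on geometries from B3LYP-D3(BJ)/def2-SVP. At M06-2X/def2-TZVP this step's barrier is 11.1 kcal/mol, at ωB97M-V/def2-TZVP 10.6 kcal/mol: a move by -0.5 kcal/mol. In its class, 137 steps computed alike, the same change comes to -1.3 kcal/mol in the median and to between -1.7 kcal/mol and -0.6 kcal/mol in eight of ten: this step lies over the upper end of that span. Add the class's median to a barrier at M06-2X/def2-TZVP: in eight of ten or more of these steps the sum lay within 0.7 kcal/mol of the barrier at ωB97M-V/def2-TZVP; on a next step of the class allow for as much. On this step itself 11.1 kcal/mol with the median added gives 9.8 kcal/mol, 0.8 kcal/mol from the 10.6 kcal/mol at ωB97M-V/def2-TZVP: outside that allowance; without the median added the miss is 0.5 kcal/mol; this step is one of the 137 steps counted.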